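The hydrogen member: `FC(F)(F)[C:1]1=[C:2](C(F)(F)F)[C@@H:9]2O[C@H:3]1[CH:4]=[CH:8]2>>FC(F)(F)[C:1]#[C:2]C(F)(F)F.o1[cH:9][cH:8][cH:4][cH:3]1`. The 2-furyl member: `FC(F)(F)[C:1]1=[C:2](C(F)(F)F)[C@:9]2(c3ccco3)O[C@H:3]1[CH:4]=[CH:8]2>>FC(F)(F)[C:1]#[C:2]C(F)(F)F.c1coc(-[c:9]2o[cH:3][cH:4][cH:8]2)c1`. As drawn, from left to right, either reaction is a retro-Diels-Alder loss of an alkyne from a 7-oxanorbornadiene to a furan.

The single change between the two structures is the group on C9: a hydrogen atom in the hydrogen member, a 2-furyl group in the 2-furyl member. Each reactant is a bicycle built on a six-membered carbon ring with a single oxygen atom as the bridge across it. That oxygen links C9 and C3, the two bridgehead carbons. C9 is also bonded to C2 and C8, and C3 to C1 and C4. C3 bears a hydrogen atom in both members. C1-C2 is drawn double, with a trifluoromethyl group on each of its carbons, and C8-C4 is the other double bond.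

In both members the same two bonds break, C9-C2 and C3-C1, and no bond forms between atoms that were apart. C1-C2 becomes the triple bond of the alkyne. C9-C8 rises to a double bond, C4-C3 rises to a double bond, and C8-C4 drops to a single bond. The changed group sits directly on C9, an atom that loses a bond. The 2-furyl group is joined to C9 through the ring carbon next to its own oxygen, and none of its bonds breaks.

One product is common to the two reactions: the alkyne, with C1 and C2 in its triple bond and a trifluoromethyl group at each end. The second product of the hydrogen member is furan itself. The second product of the 2-furyl member is two furan rings joined by a single bond, and C9 is the linking carbon of one of them.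

The barriers are given in electronic energy, all of them at B3LYP-D3(BJ)/def2-SVP; the two barriers have the same kind of zero: the reactant at its lowest located minimum; at 1.0 kcal/mol or less a gap counts as too close to call; the energies in both media rest on the geometries optimised in the gas phase. The hydrogen member comes to a barrier of 32.3 kcal/mol in the gas phase, the 2-furyl member to one of 27.8 kcal/mol, a gap of 4.5 kcal/mol with the 2-furyl member as the lower. In a conductor-like polarizable continuum model of acetonitrile the barrier is 32.8 kcal/mol for the hydrogen member and 28.1 kcal/mol for the 2-furyl member; the gap is 4.7 kcal/mol, and the lower barrier is the 2-furyl member's. With the change of medium the hydrogen member's barrier moves by +0.5 kcal/mol and the 2-furyl member's by +0.3 kcal/mol: the gap (the 2-furyl member's barrier less the hydrogen member's) goes from -4.5 kcal/mol to -4.7 kcal/mol and so moves by 0.2 kcal/mol. Taking the counted pairs of the class together, 202 pairs of 157 reactions, a barrier's move has a median size of 0.2 kcal/mol, a gap's move one of 0.3 kcal/mol, and eight of ten gaps move by no more than 0.5 kcal/mol; 95 of the pairs have a gap that is called in the gas phase: in the conductor-like model of acetonitrile the order is kept in 90 of these, turned round in none and too close to call in 5; this pair is among those counted. Where a further pair of the class comes in, what the gap is in the gas phase serves as the estimate in the conductor-like model of acetonitrile, and eight of ten stay within 0.5 kcal/mol of that; a single barrier moves no further here than a gap: 0.2 kcal/mol in the median against 0.3 kcal/mol; the 0.5 kcal/mol comes from the spread of the gaps' moves and says nothing of the error of the continuum model. For this pair the gap's move is 0.2 kcal/mol: within the 0.5 kcal/mol that covers eight cases of ten; and the order stands: the lower barrier is the 2-furyl member's in the gas phase and in the conductor-like model of acetonitrile.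

How often such an estimate holds was counted on some computed cases of the class; for further cases it may hold less often.

On the same geometries the more reliable ωB97M-V/def2-TZVP gives gas-phase barriers of 37.9 kcal/mol for the hydrogen member and 35.5 kcal/mol for the 2-furyl member.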